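`C[C:4](C)=[CH:5][CH2:2][O:1][S@:6](=O)C1CC1>>C[C:4](C)([CH:5]=[CH2:2])[S:6](=O)(C1CC1)=[O:1]`

`C[C:4](C)=[CH:5][CH2:2][O:1][S@:6](=O)c1cccc(F)c1>>C[C:4](C)([CH:5]=[CH2:2])[S:6](=O)(c1cccc(F)c1)=[O:1]`

As drawn, from left to right, either reaction is a [2,3] rearrangement of an allyl sulfinate to an allyl sulfone.

The single change between the two structures is the group bonded to S6: a three-membered carbon ring in the cyclopropyl member, and a benzene ring with fluorine at its meta position in the 3-fluorophenyl member. Each reactant is an allyl sulfinate in which S6 carries a doubly bonded oxygen, the varied group and O1. O1 links S6 to the methylene carbon C2. C2 is joined to C5, and C5 is joined by a double bond to C4, which bears two methyl groups. In both reactions, C4-S6 forms and C2-O1 breaks in the same step. C5-C2 rises to a double bond, C4-C5 drops to a single bond, and O1-S6 rises to a double bond. At the transition state, the reacting atoms O1, C2, C5, C4 and S6 form a ring of five atoms. The varied group sits directly on S6, an atom that gains a bond to C4, and it stays bonded to S6. Each product is a sulfone in which S6 carries two doubly bonded oxygens, the varied group and C4. In each product, C4 holds two methyl groups, S6 and C5, and C5 and C2 form a terminal alkene.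

The two barriers have the same kind of zero: the reactant at its lowest located minimum; both kinds of energy rest on the geometries computed at B3LYP-D3(BJ)/def2-SVP, and the harmonic frequencies are computed there too; every barrier below is computed at B3LYP-D3(BJ)/def2-SVP in the gas phase; two barriers that lie 1.0 kcal/mol or less apart count as too close to call; a zero-point-corrected energy holds the electronic energy and the zero-point energy of the harmonic vibrations.

In electronic energy one finds a barrier of 32.1 kcal/mol for the cyclopropyl member and of 35.7 kcal/mol for the 3-fluorophenyl member; the gap is 3.6 kcal/mol, and the lower barrier is the cyclopropyl member's.

In the zero-point-corrected energy the barrier is 30.7 kcal/mol for the cyclopropyl member and 33.9 kcal/mol for the 3-fluorophenyl member; the gap is 3.2 kcal/mol, and the lower barrier is the cyclopropyl member's.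

The barriers move by -1.4 kcal/mol for the cyclopropyl member and by -1.8 kcal/mol for the 3-fluorophenyl member between electronic energy and the zero-point-corrected energy; taken as the 3-fluorophenyl member's barrier less the cyclopropyl member's, the gap is +3.6 kcal/mol in electronic energy and +3.2 kcal/mol in the zero-point-corrected energy, a move of 0.4 kcal/mol.

Among 69 counted pairs that 54 reactions of the class form, the same change of the kind of energy moves a barrier by 1.1 kcal/mol in the median and a pair's gap by 0.2 kcal/mol, sizes without sign; eight of ten gaps move by 0.3 kcal/mol or less; the order that is called in electronic energy, in 43 pairs, stands in the zero-point-corrected energy in 41, is turned round in none and is too close to call in 2; the class's count takes in this pair too.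

With a further pair of the class in view, the gap in electronic energy carries over to the zero-point-corrected energy as it is, within 0.3 kcal/mol in eight cases of ten; against a gap's 0.2 kcal/mol, a barrier's own median move is 1.1 kcal/mol: twice as much or more; how true the harmonic treatment is lies outside these numbers.

This pair's own move of the gap, 0.4 kcal/mol, lies beyond the 0.3 kcal/mol that covers eight cases of ten; the pair's order holds: the cyclopropyl member has the lower barrier in electronic energy and in the zero-point-corrected energy.

How often such an estimate holds was counted on some computed cases of the class; for further cases it may hold less often.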